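`[H]/[N:2]=[C:4](C)/[C:5](C)=[CH:3]/O.C[CH3:6]`

Student: How high is the barrier when ethane adds its carbon-hydrogen bond to this hydroxy-substituted imine, and what does the transition state look like?

Tutor: Let us begin with a forecaster who saw only the drawn structures. The forecaster thought at once of a group transfer in a single cyclic arrangement, with the alkane as the hydrogen donor. The forecaster reasoned that cleaving a nonpolar alkane carbon-hydrogen bond should be the dominating expense. It reasoned that the methyl groups and the hydroxyl group would do nothing much to relieve that cost, so the barrier was expected to stand well above those of ordinary ene reactions. The forecaster judged that bond breaking and bond making would be strongly coupled, and it assumed that the reaction would release only some energy. From these two thoughts the forecaster concluded that the transition state should be central. It pictured the carbon-hydrogen bond at C6 as considerably stretched there, and it expected the new carbon-carbon contact to be long.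

Now the structures themselves. The reactants are `[H]/[N:2]=[C:4](C)/[C:5](C)=[CH:3]/O` and `C[CH3:6]`, and the product is the one molecule `C/[C:4]([NH2:2])=[C:5](\C)[CH:3](O)[CH2:6]C`. Between reactant and product pictures, C3-C6 forms, N2-H6 forms and C6-H6 breaks. The double bonds are redrawn as well: C4-N2 drops to a single bond, C5-C4 rises to a double bond, and C3-C5 drops to a single bond. The reacting atoms N2, C4, C5, C3, C6 and H6 make up a ring of six at the saddle point.

What do the distances in that ring look like? The calculation gives lengths of 2.46 Å for C3-C6 and 1.16 Å for N2-H6 and 1.58 Å for C6-H6 at the transition state. To judge how much each bond has changed we need bond orders, and a word on their meaning: the bond orders are of Wiberg's kind, in the IAO basis and the charges are IAO charges, at B3LYP-D3(BJ)/def2-SVP on the data set's geometries. On the carbon-carbon bond, C3-C6 stands at 31% of its change in bond order at the transition state. On the two bonds to the hydrogen, N2-H6 stands at 66% of its change in bond order, and C6-H6 stands at 70% of its change in bond order. Averaged over the ring's three main events, the three forming and breaking bonds have made 56% of their change in bond order on average. The three bonds of the unsaturated backbone can be read in one glance, where the calculation gives a bond order of 1.39 for C4-N2, a bond order of 1.36 for C5-C4 and a bond order of 1.37 for C3-C5.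

Now your question about the height. A convention comes before any energy: barriers are counted from the separate reactants, each as the data set optimised it on its own; unless something else is named they are given in electronic energy, in the gas phase, at B3LYP-D3/TZVP. Bond orders and charges are ours, at B3LYP-D3(BJ)/def2-SVP on the geometries of the RGD1 data set; the energies are that set's own, at B3LYP-D3/TZVP; the set assigned the saddle point to this reaction with a trained classifier, and it reports no path followed from it at a DFT level. For the forward direction the calculation gives a barrier of 44.1 kcal/mol in electronic energy at B3LYP-D3/TZVP in the gas phase (above the separate reactants, each as the data set optimised it on its own). For the balance of the two sides it gives a -10.7 kcal/mol reaction energy in electronic energy at B3LYP-D3/TZVP in the gas phase (between the molecules of the two sides, each as the data set optimised it on its own). For the way back it gives a reverse barrier in electronic energy at B3LYP-D3/TZVP in the gas phase (above the product as the data set optimised it on its own) that comes to 54.7 kcal/mol.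

That leaves the comparison, item by item. On the barrier: the blind forecast of 55.0 kcal/mol for the barrier in electronic energy at B3LYP-D3/TZVP in the gas phase (above the separate reactants, each as the data set optimised it on its own) was 10.9 kcal/mol too high. On the carbon-carbon distance: the blind forecast of 2.15 Å for C3-C6 at the transition state was 0.31 Å too short. On the breaking bond: the forecast of 1.45 Å for C6-H6 was 0.13 Å too short, which counts as a hit. On the look of the saddle point: the blind forecast that the transition state would be central holds: the saddle point is central.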